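`CCC[C:3]1=[CH:8][CH2:1][S:5][CH:6]=[CH:7]1`

Note to self, reading this one off the drawing. The ring has six atoms: C3, C8, C1, S5, C6 and C7. A propyl group sits on C3, which carries the ring double bond to C8 and is also joined to C7. C1 is the only saturated ring carbon, a methylene between C8 and S5. C6 stands next to sulfur and has a double bond to C7.

The reaction as drawn: `CCC[C:3]1=[CH:8][CH2:1][S:5][CH:6]=[CH:7]1>>CCC/[C:3]([CH:8]=[CH2:1])=[CH:7]/[CH:6]=[S:5]`

The S5-C1 bond breaks. C1-C8, C3-C7 and S5-C6 each rise to a double bond, and C8-C3 and C7-C6 each drop to a single bond. C1 becomes a methylene end of the open chain, and sulfur stays on C6.

As drawn, from left to right, this step is a six-electron ring opening of a 2H-thiopyran, in which the bond from sulfur to the saturated ring carbon breaks, to an open-chain thiocarbonyl compound with a cis middle double bond.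

From the structures one would expect the carbon-sulfur double bond of the product to be a weak one, so the ring should be clearly the more stable form. The forecaster reasoned that conjugation along the open chain would pay back only part of that cost. The propyl group was expected to be a spectator on both sides. The opening should therefore be clearly uphill. The forecaster argued that an uphill step would put the saddle point above the product by a fair margin. The barrier should then come from breaking the carbon-sulfur bond while the thiocarbonyl develops.

Ground rules for these notes: the setting, unless another is named: electronic energy, ωB97M-V/def2-TZVP//B3LYP-D3(BJ)/def2-SVP, the gas phase, with a barrier measured from the reactant at its lowest located minimum.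

The calculation gives a barrier of 31.6 kcal/mol at ωB97M-V/def2-TZVP//B3LYP-D3(BJ)/def2-SVP in the gas phase, in electronic energy, above the reactant at its lowest located minimum. On the height of the climb, the blind forecast of 32.0 kcal/mol for the barrier in electronic energy above the reactant at its lowest located minimum at ωB97M-V/def2-TZVP//B3LYP-D3(BJ)/def2-SVP in the gas phase was 0.4 kcal/mol too high, which counts as a hit.

Now the kind of energy. Zero-point energy is the vibrational energy that a molecule keeps even at absolute zero. With that term in, the saddle point stands at a barrier of 30.3 kcal/mol at ωB97M-V/def2-TZVP//B3LYP-D3(BJ)/def2-SVP in the gas phase, in electronic energy with zero-point energy, above the reactant at its lowest located minimum. Enthalpy comes next, with a barrier of 30.3 kcal/mol at ωB97M-V/def2-TZVP//B3LYP-D3(BJ)/def2-SVP in the gas phase, in enthalpy, above the reactant at its lowest located minimum. Free energy brings a barrier of 29.9 kcal/mol at ωB97M-V/def2-TZVP//B3LYP-D3(BJ)/def2-SVP in the gas phase, in free energy (harmonic, 1 atm), above the reactant at its lowest located minimum. The correction behind it: going from electronic energy to free energy (harmonic, 1 atm) at B3LYP-D3(BJ)/def2-SVP in the gas phase lowers the barrier, counted from the reactant at its lowest located minimum, by 1.7 kcal/mol. The other standard state has a barrier of 29.9 kcal/mol at ωB97M-V/def2-TZVP//B3LYP-D3(BJ)/def2-SVP in the gas phase, in free energy (harmonic, 1 M), above the reactant at its lowest located minimum. The low-mode treatment gives the step a barrier of 30.0 kcal/mol at ωB97M-V/def2-TZVP//B3LYP-D3(BJ)/def2-SVP in the gas phase, in free energy (low modes after Grimme, 1 atm), above the reactant at its lowest located minimum. Its counterpart at the other standard state is a barrier of 30.0 kcal/mol at ωB97M-V/def2-TZVP//B3LYP-D3(BJ)/def2-SVP in the gas phase, in free energy (low modes after Grimme, 1 M), above the reactant at its lowest located minimum.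

Then the starting point of the count. The minimum at the reactant end of the path is a zero of its own. Counted from there, the step has a barrier of 30.0 kcal/mol at ωB97M-V/def2-TZVP//B3LYP-D3(BJ)/def2-SVP in the gas phase, in electronic energy, above the minimum at the reactant end of the path.

Last, where the step leads. The path closes on a 24.8 kcal/mol reaction energy at ωB97M-V/def2-TZVP//B3LYP-D3(BJ)/def2-SVP in the gas phase, in electronic energy, between the minima at the two ends of the path. The step also carries a 19.5 kcal/mol reaction energy at B3LYP-D3(BJ)/def2-SVP in the gas phase, in electronic energy, between the minima at the two ends of the path. The calculation also has a 19.4 kcal/mol reaction energy at ωB97M-V/def2-TZVP//B3LYP-D3(BJ)/def2-SVP in the gas phase, in electronic energy, between the reactant and the product, each at its lowest located minimum. The blind forecast of 14.0 kcal/mol for the reaction energy in electronic energy between the reactant and the product, each at its lowest located minimum at ωB97M-V/def2-TZVP//B3LYP-D3(BJ)/def2-SVP in the gas phase was 5.4 kcal/mol too low.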